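`C[CH:8]=[N+:7]=[N-:4].COC(=O)C1=CC(=O)[CH:2]=[CH:5]C1=O`

Five atoms make up the ring in which the bonds change: C8, N7 and N4 in one partner, C2 and C5 in the other. The step as drawn is `C[CH:8]=[N+:7]=[N-:4].COC(=O)C1=CC(=O)[CH:2]=[CH:5]C1=O>>COC(=O)C1=CC(=O)[C@@H:2]2[C@@H:8](C)[N:7]=[N:4][C@@H:5]2C1=O`. As drawn, from left to right, this step is a 1,3-dipolar cycloaddition of a diazo compound to an alkene. The left partner `C[CH:8]=[N+:7]=[N-:4]` carries a methyl group on C8. The right partner `COC(=O)C1=CC(=O)[CH:2]=[CH:5]C1=O` is a six-membered ring with two ketone groups and an ester group, and C2 and C5 are the two hydrogen-bearing carbons of its unsubstituted ring double bond. Two bonds must form, C8-C2 and N4-C5, so a new ring closes onto the old one. C8-N7 drops to a single bond, and C2-C5 drops to a single bond.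

How high is the saddle point between these two sides? Which kind of energy is meant when a figure is quoted for it, and from which starting point is that figure counted? A convention comes first: unless something else is named, an energy here is an electronic energy at ωB97M-V/def2-TZVP on geometries from B3LYP-D3(BJ)/def2-SVP in the gas phase, and a barrier is counted from the separated molecules. On this convention the calculation gives a 4.2 kcal/mol barrier in electronic energy above the separated molecules at ωB97M-V/def2-TZVP//B3LYP-D3(BJ)/def2-SVP in the gas phase.

The kinds of energy can now be taken in turn. Zero-point energy comes next, and the step then has a 5.9 kcal/mol barrier in electronic energy with zero-point energy above the separated molecules at ωB97M-V/def2-TZVP//B3LYP-D3(BJ)/def2-SVP in the gas phase. Enthalpy brings a 5.1 kcal/mol barrier in enthalpy above the separated molecules at ωB97M-V/def2-TZVP//B3LYP-D3(BJ)/def2-SVP in the gas phase. The harmonic treatment of free energy brings a 19.1 kcal/mol barrier in free energy (harmonic, 1 atm) above the separated molecules at ωB97M-V/def2-TZVP//B3LYP-D3(BJ)/def2-SVP in the gas phase.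

The treatment of low modes after Grimme gives each vibration an entropy between that of a harmonic oscillator and that of a free rotor, the closer to the rotor the softer the vibration, while zero-point energy and enthalpy stay harmonic. With this treatment the step has a 19.6 kcal/mol barrier in free energy (low modes after Grimme, 1 atm) above the separated molecules at ωB97M-V/def2-TZVP//B3LYP-D3(BJ)/def2-SVP in the gas phase. The standard state is the remaining variable. For the harmonic treatment, the other standard state brings a 17.2 kcal/mol barrier in free energy (harmonic, 1 M) above the separated molecules at ωB97M-V/def2-TZVP//B3LYP-D3(BJ)/def2-SVP in the gas phase. For low modes after Grimme, it brings a 17.7 kcal/mol barrier in free energy (low modes after Grimme, 1 M) above the separated molecules at ωB97M-V/def2-TZVP//B3LYP-D3(BJ)/def2-SVP in the gas phase.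

From where is the barrier counted? The two partners also form a complex, and this minimum offers a second zero. Counted from it, the calculation arrives at an 11.6 kcal/mol barrier in electronic energy above the complex of the two partners at ωB97M-V/def2-TZVP//B3LYP-D3(BJ)/def2-SVP in the gas phase. The same zero, taken with low modes after Grimme, yields a 13.3 kcal/mol barrier in free energy (low modes after Grimme, 1 atm) above the complex of the two partners at ωB97M-V/def2-TZVP//B3LYP-D3(BJ)/def2-SVP in the gas phase.

How far apart do the two zeros lie at the geometry level? Counted from the complex of the two partners the barrier in electronic energy at B3LYP-D3(BJ)/def2-SVP in the gas phase is 11.0 kcal/mol higher than counted from the separated molecules. The depth of the complex is no sharp number here: in a double-zeta basis close partners borrow each other's basis functions, and that lowers both the complex and the transition state by a few kcal/mol against the separated molecules.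

Where does the step lead? The path ends at the product `COC(=O)C1=CC(=O)[C@H]2[C@H](N=N[C@@H]2C)C1=O`. The step has a reaction energy in electronic energy between the minima at the two ends of the path at B3LYP-D3(BJ)/def2-SVP in the gas phase that comes to -17.6 kcal/mol. The step also has a reaction energy in electronic energy between the minima at the two ends of the path at ωB97M-V/def2-TZVP//B3LYP-D3(BJ)/def2-SVP in the gas phase that comes to -28.2 kcal/mol.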